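The forecaster thought first of a cycloaddition in which a three-atom unit and a two-atom unit would close a ring in one go. The drawn structures set the frame. One molecule carries a formal negative charge on a terminal carbon, a formal positive charge on the nitrogen next to it, and a methyl group on the carbon at the other side of that nitrogen. The other molecule is a cumulated chain of a methylene end, a central carbon and a nitrogen that bears one hydrogen. To give them names, partner A is `[CH-:5]=[N+:4]=[CH:3]C`, which bears C3, N4 and C5, and partner B is `C=[C:8]=[NH:9]`, which bears C8 and N9. Two new bonds are needed for the product: C8-C5 forms and C3-N9 forms, and with them a ring of five atoms closes.

Which contact would matter to the lengths? The forecaster reasoned that the occupied orbital of the charged molecule should sit largely on C5. It reasoned that C8 should be the electrophilic site of the cumulated chain. The forecaster concluded that the attack of C5 on C8 should carry the process, so that C8-C5 should be the shorter of the two distances at the saddle point. The forecaster thought that the methyl group on C3 would hold back the second contact, and that N9 would be a poorer target for the ylide carbon than C8.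

How high, and where on the path? The forecaster judged both molecules to be very reactive and expected a strongly exothermic ring closure with two new sigma bonds. The forecaster inferred that the barrier should be low and that the saddle point should come early, with long forming bonds.

Now the calculation, beginning with the course of the path: the path has a single stage. The saddle point found there has a single imaginary frequency of 336i cm-1.

The carbon-carbon contact is the next question. The calculation gives C8-C5 at 2.19 Å at the transition state. On this distance, the forecast of 2.25 Å for C8-C5 came out 0.06 Å too long, which counts as a hit.

Then the carbon-nitrogen contact. The calculation gives C3-N9 at 2.70 Å. On this distance, the forecast of 2.60 Å for C3-N9 came out 0.10 Å too short, which counts as a hit.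

How far have the bonds come at that point? A word on the measures is needed: charges are IAO charges and bond orders are Wiberg bond orders in the IAO basis, at B3LYP-D3(BJ)/def2-SVP. By these measures C8-C5 has covered 28% of the way to its product bond order at the transition state, and C3-N9 has covered 12% of the way to its product bond order. For the pair, the two forming bonds have made 20% of their change in bond order on average. As for charge, partner A has given up 0.21 e of charge at the transition state. On the position of the saddle point along the path, the blind forecast that the transition state would be early holds: the transition state is early.

What remains is the height of the climb. The convention comes before the value: barriers are counted from the separated molecules; unless something else is named they are given in electronic energy, in the gas phase, at ωB97M-V/def2-TZVP//B3LYP-D3(BJ)/def2-SVP. On the geometry's own functional the calculation gives a barrier in electronic energy above the separated molecules at B3LYP-D3(BJ)/def2-SVP in the gas phase that comes to 2.5 kcal/mol. A second functional on the same structures gives a barrier in electronic energy above the separated molecules at M06-2X/def2-TZVP//B3LYP-D3(BJ)/def2-SVP in the gas phase that comes to 5.2 kcal/mol. The third treatment gives a barrier in electronic energy above the separated molecules at ωB97M-V/def2-TZVP//B3LYP-D3(BJ)/def2-SVP in the gas phase that comes to 5.2 kcal/mol. On this height, the blind forecast of 7.0 kcal/mol for the barrier in electronic energy above the separated molecules at ωB97M-V/def2-TZVP//B3LYP-D3(BJ)/def2-SVP in the gas phase came out 1.8 kcal/mol too high, which counts as a hit.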